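`C[CH:7]1[NH:4][C:6](O)(O)[CH2:9]1`

Two hydroxyl groups sit on C6, a methyl group and a hydrogen on C7, two hydrogens on C9 and one hydrogen on N4 in the reaction `C[CH:7]1[NH:4][C:6](O)(O)[CH2:9]1>>O[C:6](O)=[NH:4].C[CH:7]=[CH2:9]`. What is called its class here: steps of two public data sets, computed anew, whose bonds form, break and change in order between the same elements and in the same pattern as this one's. The reactant, `C[CH:7]1[CH2:9][C:6](O)(O)[NH:4]1`, is a saturated ring of four atoms: N4 is joined to C6 and to C7, and C9 is joined to C6 and to C7. C6 bears nitrogen, carbon and two oxygens and carries no hydrogen, while C7 bears nitrogen, a ring carbon and the carbon of the methyl group. No atom carries a formal charge on either side of the reaction. Every bond of the ring takes part in the step. Two of them break, C6-C9 and C7-N4, and these two share no atom, so the ring opens into two separate molecules. The remaining pair, C6-N4 and C7-C9, each rises to a double bond. At the saddle point the reacting atoms C6, N4, C7 and C9 form a ring of four atoms. The two hydroxyl groups and the methyl group stay out of the bonds that change, and every hydrogen stays on its atom. One product, `[NH:4]=[C:6](O)O`, has the new double bond between C6 and N4, with both hydroxyl groups on C6 and one hydrogen on N4. The other, `[CH2:9]=[CH:7]C`, is propene, with the new double bond between C7 and C9, the methyl group on C7 and two hydrogens on C9. Electronic energies in the gas phase, barriers from the minimum at the reactant end of the path; both levels on geometries from B3LYP-D3(BJ)/def2-SVP. From B3LYP/def2-SVP to B3LYP-D3(BJ)/def2-SVP this step's barrier goes from 63.9 kcal/mol to 63.2 kcal/mol: by -0.7 kcal/mol. In its class, 85 steps computed alike, the same change comes to -0.5 kcal/mol in the median and to between -0.8 kcal/mol and +0.1 kcal/mol in eight of ten: this step lies inside that span. Between B3LYP/def2-SVP and B3LYP-D3(BJ)/def2-SVP the class's median move is small, -0.5 kcal/mol: on a next step of this class computed alike it is the allowance that counts: 0.6 kcal/mol around the barrier at B3LYP/def2-SVP with the median added, as in eight of ten or more of these steps. For this step too the sum came within the allowance: 63.4 kcal/mol, 0.2 kcal/mol from its barrier at B3LYP-D3(BJ)/def2-SVP; taken as it is, the barrier at B3LYP/def2-SVP misses that at B3LYP-D3(BJ)/def2-SVP by 0.7 kcal/mol; this step is one of the 85 steps counted.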